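In `c1cc([C@H:2]2[CH:7]=[CH:3][O:8]2)ccn1>>c1cc(/[CH:2]=[CH:7]/[CH:3]=[O:8])ccn1`, a pyridine ring sits on C2, attached through the ring carbon opposite the ring nitrogen, and O8 stands next to C2 in the small ring. The step drawn here, read from left to right, is a four-electron ring opening of a 2H-oxete. The reactant, `[CH:3]1=[CH:7][C@H:2](c2ccncc2)[O:8]1`, is a four-membered ring of three carbons and one oxygen, with a carbon-carbon double bond inside the ring. C2 is its saturated ring carbon and a stereocentre, bearing one hydrogen beside the pyridine ring; C7 and C3 are the two alkene carbons, each bearing one hydrogen. The product, `[O:8]=[CH:3]/[CH:7]=[CH:2]/c1ccncc1`, is an open-chain unsaturated aldehyde, with the pyridine ring at one end of a three-carbon chain and the aldehyde group at the other. O8-C2 breaks, and no two atoms unbonded on the reactant side are bonded on the product side. C7-C2 rises to a double bond, O8-C3 rises to a double bond, and C3-C7 drops to a single bond. C3 is now the aldehyde carbon, with O8 as its carbonyl oxygen. C2 is an alkene carbon on the product side and no longer a stereocentre. The product is drawn trans across C7-C2, with the pyridine ring on C2 and C3 on C7 at opposite sides of the double bond. Both reaction energies are differences between the reactant and the product, each at its lowest located minimum, product side less reactant side; the geometries, the harmonic frequencies and the energies all come from one level, B3LYP-D3(BJ)/def2-SVP in the gas phase; throughout this class one molecule becomes another; 298.15 K, every species an ideal gas at 1 atm. This step has an electronic reaction energy of -33.0 kcal/mol; in free energy it stands at -33.7 kcal/mol: a correction of -0.7 kcal/mol. By itself the entropy term is -0.7 kcal/mol: no molecule is gained or lost, so little free motion is traded for vibration or back. Over all 14,077 computed steps in which one molecule becomes another, whatever their class, none larger than 26 non-hydrogen atoms, the median of the corrections is 0.0 kcal/mol and four in five fall between -1.7 kcal/mol and +2.8 kcal/mol; where no class is known, nothing is added to the electronic reaction energy; keep a margin of 2.8 kcal/mol. For the 319 steps counted in this class alone the correction has a median of -1.3 kcal/mol and spans -2.0 kcal/mol to -0.7 kcal/mol in four cases of five; this step lies at the upper end of that range. The class's rule gives a further step's reaction energy in free energy as its electronic reaction energy less 1.3 kcal/mol, give or take 0.7 kcal/mol (how far that range reaches from its median); the two margins come from how far the corrections scatter; the error of the level itself is in neither. On this step the coarser rule adds nothing: -33.0 kcal/mol against -33.7 kcal/mol computed, 0.7 kcal/mol apart, inside the coarser rule's margin of 2.8 kcal/mol. With the class's median instead, -33.0 kcal/mol less 1.3 kcal/mol makes -34.3 kcal/mol, 0.6 kcal/mol away from the computed -33.7 kcal/mol, inside the class's margin of 0.7 kcal/mol; of the two the class's rule lands nearer.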